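The groups around the reacting atoms can be read straight off the drawing: `[O:1]=[C:2](C)[O:8][C@@H:3]1CCN(Cc2ccccc2)C[C@H:6]1Cc1c2c(cccc2)[nH]c1>>[OH:1][C:2](=[O:8])C.C([C:6]1=[CH:3]CCN(Cc2ccccc2)C1)c1c[nH]c2ccccc12`. In kind, the step is a loss of acetic acid from an acetate. The reactant is built on a six-membered ring whose nitrogen carries a benzyl group. C3 of that ring carries the acetate group through O8. Its neighbour C6 carries H6 and a methylene linked to an indole. O1 is the carbonyl oxygen on the acetate carbon, C2.

Two bonds have to break, O8-C3 and C6-H6, and one has to form, O1-H6. In the acid on the right, C2-O1 turns into a single bond and C2-O8 becomes double. In the ring, C3-C6 becomes double. That leaves plain questions. How far apart are O8 and C3 in the transition state? Where does H6 sit between C6 and O1? What happens inside the acetate group and in the ring bond there?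

The computed structure shows O8-C3 at 1.45 Å at the reactant end and C6-H6 measuring 1.09 Å at the path's start. The calculation then has O1-H6 at 1.41 Å and O8-C3 at 2.12 Å and C6-H6 at 1.25 Å in the transition structure. The new acid carries O1-H6 of length 0.98 Å at the product end.

Lengths give the geometry; bond orders give a second view of the same structure. Here the bond orders are Wiberg values, by GFN2-xTB. This structure shows O8-C3 with a bond order of 0.24 in the transition state and C6-H6 with a bond order of 0.52. The new bond to H6 has O1-H6 with a bond order of 0.28. Inside the acetate group, the computed structure has C2-O1 with a bond order of 1.41 and C2-O8 with a bond order of 1.49. The ring bond appears as C3-C6 with a bond order of 1.35.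

How high is the climb, and where does the step finish? Energies and structures are those of a neural network potential named OrbMol v2. The potential mimics ωB97M-V/def2-TZVPD. A small network trained on related steps at the potential's target DFT level corrected each electronic energy. For the energies, gas-phase free energy (low modes treated after Grimme, at 298 K and 1 atm) is meant, measured from the path's first minimum. This step has a barrier of 44.2 kcal/mol. Its balance is an energy of reaction of 3.2 kcal/mol from start to end of the path, the products lying together as one complex. The path began from one starting conformer. The thermal terms were taken from the potential without the correction.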